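Take the step as drawn: `CS[C:9](=[S:2])[O:7][c:6]1ccccc1>>CS[C:9]([S:2][c:6]1ccccc1)=[O:7]`. Start with what sits on the reacting atoms. C9 carries three neighbours on the left: S2, joined to it by a double bond, O7, joined by a single bond, and the sulfur of a methylthio group. O7 has one further neighbour, C6, and C6 is a carbon of a phenyl ring. S2 on the left has C9 as its one neighbour. On the right the same atoms are there, wired differently: S2 holds the phenyl ring through C6, and O7 has C9 as its one neighbour. The methylthio group stays on C9 on both sides, and the six-membered ring stays whole in the drawing.

As drawn, from left to right, this step is a 1,3 shift of an aryl group from oxygen to sulfur in O-aryl thiono compounds.

For a chemist reading the drawing, that comes down to two bonds marked for change. C6-S2 forms. C6-O7 breaks. Around C9 the drawing also moves the double bond: O7-C9 rises to a double bond, and C9-S2 drops to a single bond. All of these atoms sit in one molecule.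

To follow this along the path, I need the ground rules of the calculation. Unless the sentence names something else, read every energy as electronic energy at B3LYP-D3(BJ)/def2-SVP in the gas phase and every barrier as measured from the minimum at the reactant end of the path. The bond orders are of Wiberg's kind, in the IAO basis and the charges are IAO charges. The path runs in one stage.

The atom to keep your eye on is C6, with its two bonds to S2 and O7. The point at 27% of the stretch of the path in which the bonds change has an electronic energy at B3LYP-D3(BJ)/def2-SVP in the gas phase of 33.2 kcal/mol above the minimum at the reactant end of the path, with 2.44 Å for C6-S2 (bond order 0.23), 1.67 Å for C6-O7 (0.70).

How high is the barrier that C6 has to cross on its way to S2? The calculation puts the top of the path at a barrier of 40.4 kcal/mol above the minimum at the reactant end of the path, in electronic energy at B3LYP-D3(BJ)/def2-SVP in the gas phase. Beside that figure stands a barrier of 41.9 kcal/mol above the minimum at the reactant end of the path, in electronic energy at ωB97M-V/def2-TZVP//B3LYP-D3(BJ)/def2-SVP in the gas phase.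

Next comes the position of that summit. Where does the transition state lie? 47% of the stretch of the path in which the bonds change lies before the transition state. Early or late is judged here by the bond orders: on average the two forming and breaking bonds have come 53% of their way at the transition state (early under 40%, late over 60%), which makes it central; the place on the way, in per cent of the stretch, is a second measure.

Now back to C6, this time on the way down, with C6-S2 and C6-O7 as the bonds to read. The point at 97% of the stretch of the path in which the bonds change has an electronic energy at B3LYP-D3(BJ)/def2-SVP in the gas phase of 12.5 kcal/mol above the minimum at the reactant end of the path, with 1.99 Å for C6-S2 (bond order 0.94), 2.29 Å for C6-O7 (0.03).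

The path goes on beyond the point at 97% of that stretch: the energy there is still 25.7 kcal/mol above the minimum at the product end of the path. The step comes with a reaction energy of -13.2 kcal/mol between the minima at the two ends of the path, in electronic energy at B3LYP-D3(BJ)/def2-SVP in the gas phase.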